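Start with what is drawn: `C1N(CCCC1)c1ccc(cc1)C(/[CH:6]=[CH:3]/c1ccccc1Cl)=O.[CH:9]1C[CH:1]=[CH:7][CH:8]=1>>C1CCCN(C1)c1ccc(C([C@@H:6]2[C@H:1]3[CH:7]=[CH:8][C@@H:9]([C@H:3]2c2c(cccc2)Cl)C3)=O)cc1`. On the left, C6 and C3 share a double bond. C6 is bonded to a ketone carbon, and that ketone's other side carries a benzene ring with a piperidine nitrogen para to it. C3 carries a benzene ring with a chlorine ortho to it. The other molecule is cyclopentadiene, a five-membered carbon ring. Its double bonds are C9-C8 and C7-C1, and a methylene carbon joins C9 to C1. On the right, two bonds form, C3-C9 and C6-C1. C6-C3, C9-C8 and C7-C1 each drop to a single bond, and C8-C7 becomes double. The reaction is a Diels-Alder reaction.

The forecaster was shown the drawings, the changing bonds, the method and the questions, and no number. The forecaster reasoned that the ketone would make C3 the electrophilic end of the alkene. It expected the diene to attack there first, so C3-C9 should be clearly shorter at the transition state and C6-C1 should be longer. The forecaster thought the aryl ring on C3 would compete with the ketone for conjugation. It also thought the piperidinyl group would weaken the ketone as an acceptor. The forecaster concluded that the imbalance should be moderate.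

The forecaster expected a barrier above that of a simple vinyl ketone. It argued that the reaction would give up the conjugation of the cinnamoyl system. It reasoned that the weakened carbonyl would make the alkene less electrophilic, and that the ortho chlorine would twist the ring. The forecaster judged that cyclopentadiene would pull the other way as a very reactive, pre-organized diene. It also argued that electronic energy in the gas phase should leave out entropy, and that attractive contacts between the partners should substantially offset the cost.

Now the calculation. The geometries and energies come from a neural network potential, OrbMol v2. The potential was fitted to ωB97M-V/def2-TZVPD. A small network trained on like steps at the potential's target DFT level corrected geometries and energies alike. Energies are gas-phase electronic energy, counted from the separated molecules. The energy balance of the step comes to an energy of reaction of -28.7 kcal/mol, between the separated, relaxed molecules of both sides. For the climb the computation finds a barrier of 10.2 kcal/mol, and the blind forecast of 14.0 kcal/mol for the barrier ended up 3.8 kcal/mol too high. The barrier belongs to a single starting conformer.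

Next, the bonds themselves. GFN2-xTB provided both the charges and the Wiberg bond orders. In the substrate's alkene unit the computed structure has a bond order of 1.42 for C6-C3 at the transition state. Around the diene ring it has a bond order of 1.44 for C9-C8, a bond order of 1.41 for C8-C7 and a bond order of 1.46 for C7-C1. The two new bonds show a bond order of 0.33 for C3-C9 and a bond order of 0.30 for C6-C1.

As finished single bonds they appear with a C3-C9 separation of 1.57 Å at the product end and C6-C1 at 1.58 Å in the path's last minimum. The computed saddle point shows C3-C9 measuring 2.17 Å in the transition structure, and the guess of 2.11 Å for C3-C9 came out 0.06 Å too short. The other new bond stands with C6-C1 of length 2.24 Å at the transition state, and the forecast of 2.40 Å for C6-C1 ended up 0.16 Å too long. The carbonyl group on the alkene lies away from the diene (exo), and the other approach is not told here.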